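Start with the drawings. The methoxycarbonyloxy member runs `COC(=O)O[C:3](=[CH2:1])[CH2:2][O:8][C:6]#[N:7]>>COC(=O)O[C:3]([CH2:1][N:7]=[C:6]=[O:8])=[CH2:2]`, and the methoxycarbonyl member runs `COC(=O)[C:3](=[CH2:1])[CH2:2][O:8][C:6]#[N:7]>>COC(=O)[C:3]([CH2:1][N:7]=[C:6]=[O:8])=[CH2:2]`. In both, O8 carries the cyano group and is bonded to C2, while C1 is the open methylene end of the double bond to C3. As drawn, N7-C1 forms and O8-C2 breaks, and the reacting atoms make a ring of six atoms at the transition state. C6-N7 drops from a triple to a double bond and C6-O8 rises to a double bond, while C3-C1 drops to a single bond and C2-C3 rises to a double bond. The one change sits on C3, the middle carbon of this three-carbon unit. No bond to the group on C3 forms or breaks, and C3 stands right next to both C1 and C2. In the methoxycarbonyloxy member an oxygen links C3 to the carbonyl carbon of a carbonate; in the methoxycarbonyl member the ester carbonyl carbon is bonded to C3 directly.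

From these structures the forecaster reasoned that the ester would be conjugated with the alkene in the reactant and would enjoy a fairly strong stabilisation there. It reasoned that a substituent on C3 would be partly switched off in the cyclic transition state, so that the ester would give back part of that stabilisation. The forecaster expected the carbonate oxygen to stabilise the reactant only mildly and to relieve positive character on the allyl fragment at the transition state. The forecaster concluded that the methoxycarbonyloxy member would have the lower barrier, and it guessed a definite size for the gap.

Read every energy as electronic energy at ωB97M-V/def2-TZVP on geometries from B3LYP-D3(BJ)/def2-SVP in the gas phase unless the sentence names something else, and every barrier as measured from the reactant at its lowest located minimum. The blind forecast that the methoxycarbonyloxy member would have the lower barrier does not hold: the barrier in electronic energy above the reactant at its lowest located minimum at ωB97M-V/def2-TZVP//B3LYP-D3(BJ)/def2-SVP in the gas phase for the methoxycarbonyl member, 18.7 kcal/mol, is lower than that for the methoxycarbonyloxy member, 22.0 kcal/mol. As to the size of the gap, the blind forecast of 2.0 kcal/mol for the gap by which the methoxycarbonyloxy member would lie below the other, both barriers taken in electronic energy above the reactant at its lowest located minimum at ωB97M-V/def2-TZVP//B3LYP-D3(BJ)/def2-SVP in the gas phase, came out 5.3 kcal/mol too large. In the calculation, the barrier in electronic energy above the reactant at its lowest located minimum at ωB97M-V/def2-TZVP//B3LYP-D3(BJ)/def2-SVP in the gas phase of the methoxycarbonyl member lies 3.3 kcal/mol below that of the methoxycarbonyloxy member. The calculation also has a second pair of barriers, and the barrier in electronic energy above the reactant at its lowest located minimum at B3LYP-D3(BJ)/def2-SVP in the gas phase for the methoxycarbonyloxy member, 18.9 kcal/mol, is higher than that for the methoxycarbonyl member, 15.3 kcal/mol. At the product end of the step, the reaction energy in electronic energy between the reactant and the product, each at its lowest located minimum at ωB97M-V/def2-TZVP//B3LYP-D3(BJ)/def2-SVP in the gas phase for the methoxycarbonyloxy member, -27.6 kcal/mol, and that for the methoxycarbonyl member, -27.6 kcal/mol, are about the same.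

Now the two transition states. Charges are IAO charges and bond orders are Wiberg bond orders in the IAO basis, at B3LYP-D3(BJ)/def2-SVP. The bonds to look at are O8-C2, which breaks, and N7-C1, which forms. At the transition state of the methoxycarbonyloxy member, O8-C2 is further along than N7-C1, and at the transition state of the methoxycarbonyl member, O8-C2 is further along than N7-C1. The transition state is early in both members. The two members are about the same in the share of its change in bond order that N7-C1 has made, the share of its change in bond order that O8-C2 has made, the charge on N7 and the charge on O8, all at the transition state.

Next come the two carbons that flank C3. The charge on C2 at the transition state of the methoxycarbonyloxy member, -0.13 e, is more negative than that at the transition state of the methoxycarbonyl member, -0.09 e. At the open methylene end, the charge on C1 at the transition state of the methoxycarbonyl member, -0.13 e, is more positive than that at the transition state of the methoxycarbonyloxy member, -0.17 e. Which way does the charge on C1 go with the barrier in this pair?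

In this pair the lower barrier in electronic energy above the reactant at its lowest located minimum at ωB97M-V/def2-TZVP//B3LYP-D3(BJ)/def2-SVP in the gas phase goes with the less negative charge on C1 at the transition state.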